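Which groups sit on the reacting atoms in `F[C:5]F.COC(=O)[C:7](F)=[CH2:3]>>COC(=O)[C@:7]1(F)[C:5](F)(F)[CH2:3]1`?

As drawn, from left to right, this step is an addition of a singlet carbene to an alkene (cyclopropanation).

C5, the carbene carbon of `F[C]F`, carries two fluorine atoms and no other substituent. The alkene `[CH2:3]=[C:7](F)C(=O)OC` has its double bond between C3 and C7. C3 is a methylene end with two hydrogens. C7 carries one fluorine atom and a methyl ester group, attached through the carbonyl carbon of that group.

What stands on the product side? One molecule, `COC(=O)[C@@:7]1(F)[CH2:3][C:5]1(F)F`, a cyclopropane bearing a methyl ester group. Its ring members are C3, C5 and C7.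

Which bonds are new, and which are gone? Two bonds form, and both end at the carbene carbon: C5-C3 is one new bond and C5-C7 is the other. C3-C7 drops to a single bond, and it stays as a side of the ring. No bond is gone.

What does this make of the reacting atoms? C5 now has four bonds, two to fluorine and two to ring carbons. C7 has four different neighbours: fluorine, the carbonyl carbon, C3 and C5. The product is drawn with one configuration at C7.

Electronic energies in the gas phase are used throughout; one set of geometries, optimised at B3LYP-D3(BJ)/def2-SVP, serves both levels; reaction energies are differences between the separate, relaxed molecules of the two sides. This step's reaction energy is -46.6 kcal/mol at M06-2X/def2-TZVP and -43.3 kcal/mol at ωB97M-V/def2-TZVP: a shift of +3.3 kcal/mol. Among the 134 steps counted for this class, the shift has its median at +2.9 kcal/mol; +2.3 kcal/mol to +3.4 kcal/mol holds eight of ten; among those counted, this step lies inside that span. With a further step of this class in hand, the class's rule gives its reaction energy at ωB97M-V/def2-TZVP as the one at M06-2X/def2-TZVP plus 2.9 kcal/mol, allowing 0.6 kcal/mol (how far the span above reaches from its median); it is the shift's spread that the margin measures: how near either level comes to the true value is another matter. Applied to this step, the rule turns -46.6 kcal/mol into -43.7 kcal/mol (plus 2.9 kcal/mol), where ωB97M-V/def2-TZVP gives -43.3 kcal/mol, 0.4 kcal/mol away, inside the margin.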